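Bonds to make and break, labels as in `CC1O[CH:6]1[NH:7][CH2:3][CH2:4]O>>C[C@H]1O[C-:6]1[NH+:7]=[CH2:3].O[CH3:4]`: C4-H6 has to form, C6-H6 and C4-C3 have to break. Steps of two public data sets, computed anew, with the same pattern of forming, breaking and order-changing bonds between the same elements make up its class.

Start with the reactant, `CC1O[CH:6]1[NH:7][CH2:3][CH2:4]O`, one neutral molecule. Its three-membered ring holds one oxygen and two carbons. One ring carbon carries a methyl group and a hydrogen. The other ring carbon is C6, and its four partners are the ring oxygen, the methyl-bearing ring carbon, H6 and N7. N7 is an amine nitrogen with three partners: C6, C3 and one hydrogen of its own. From N7 a two-carbon chain runs out, C3 then C4, both methylene carbons, and C4 ends in a hydroxyl group. Note to self: read the reacting atoms as a row, C6, N7, C3, C4. H6 sits on C6 at one end of that row, and C4 stands at the other end.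

Now the changes, as drawn. H6 leaves C6 and ends up on C4, so C6-H6 breaks and C4-H6 forms. C4-C3 breaks, and that splits the chain between its two methylene carbons, so one molecule becomes two. That makes one bond formed and two broken. C3-N7 rises to a double bond. The three-membered ring, the N-H bond and the hydroxyl group all come through intact.

New in `[CH2:3]=[NH+:7][C-:6]1O[C@@H]1C` is the double bond between N7 and the methylene carbon C3, with a formal plus charge on N7 and a formal minus charge on C6. The second product, `[CH3:4]O`, is methanol: C4 now bears the former H6, two further hydrogens and the hydroxyl group.

The geometries come from B3LYP-D3(BJ)/def2-SVP; the barriers, electronic energies in the gas phase, count from the minimum at the reactant end of the path. Between M06-2X/def2-TZVP and ωB97M-V/def2-TZVP this step's barrier moves by +0.5 kcal/mol: from 92.3 kcal/mol to 92.8 kcal/mol. For that change the class's median is +0.3 kcal/mol over 48 steps computed alike; eight of ten lie between -0.4 kcal/mol and +1.1 kcal/mol; this step lies inside that span. The class's median move, +0.3 kcal/mol, is small: what counts on a next step of this class computed alike is the allowance: the barrier at M06-2X/def2-TZVP with the median added came within 0.8 kcal/mol of the barrier at ωB97M-V/def2-TZVP in eight of ten or more of these steps. For this step too the sum came within the allowance: 92.6 kcal/mol, 0.2 kcal/mol from its barrier at ωB97M-V/def2-TZVP; without the median added the miss is 0.5 kcal/mol; this step is one of the 48 steps counted.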